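In `COC(=O)[C:2](C#N)=[N+:8]=[N-:7]` the carbon C2 carries a methyl ester group and a cyano group and is joined to N8, which bears the formal positive charge; the terminal N7 bears the negative one. In `C[C:6]#[C:4]C#N` the triple bond runs between C6, which holds a methyl group, and C4, which holds a cyano group. The product `COC(=O)[C@@:2]1(C#N)[N:8]=[N:7][C:4](C#N)=[C:6]1C` is a five-membered ring as drawn, and C2 has become a stereocentre with four different neighbours. Reading from one side to the other, two bonds form: C2-C6 forms and N7-C4 forms. C2-N8 drops to a single bond, and C6-C4 drops to a double bond. At the saddle point the reacting atoms C2, N8, N7, C4 and C6 make up a ring of five atoms, with the ester carbonyl group s-trans to the C2-N8 bond. The whole change is written `COC(=O)[C:2](C#N)=[N+:8]=[N-:7].C[C:6]#[C:4]C#N>>COC(=O)[C@@:2]1(C#N)[N:8]=[N:7][C:4](C#N)=[C:6]1C`.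

The saddle point and the minima on both sides were optimised at B3LYP-D3(BJ)/def2-SVP in the gas phase, and each of the other levels is a single point on those structures. How high is the barrier at the level of the geometries, and what does each other level give for it? What do the reaction energies come to? How large is the part of the dispersion term?

One convention comes before the numbers: unless something else is named, an energy here is an electronic energy at B3LYP-D3(BJ)/def2-SVP in the gas phase, and a barrier is counted from the separated molecules. The optimisation itself yields a barrier of 18.0 kcal/mol in electronic energy above the separated molecules at B3LYP-D3(BJ)/def2-SVP in the gas phase. With the dispersion term left out, the calculation finds a barrier of 26.7 kcal/mol in electronic energy above the separated molecules at B3LYP/def2-SVP//B3LYP-D3(BJ)/def2-SVP in the gas phase. With the other basis set of this series, the result is a barrier of 16.3 kcal/mol in electronic energy above the separated molecules at B3LYP-D3(BJ)/6-31G(d)//B3LYP-D3(BJ)/def2-SVP in the gas phase. The remaining level gives a barrier of 25.5 kcal/mol in electronic energy above the separated molecules at ωB97X-D/def2-TZVP//B3LYP-D3(BJ)/def2-SVP in the gas phase.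

Now the reaction energies, in the same order of levels. The optimised minima give a reaction energy in electronic energy between the separate, relaxed molecules of the two sides at B3LYP-D3(BJ)/def2-SVP in the gas phase that comes to -33.4 kcal/mol. Next comes a reaction energy in electronic energy between the separate, relaxed molecules of the two sides at B3LYP/def2-SVP//B3LYP-D3(BJ)/def2-SVP in the gas phase that comes to -25.0 kcal/mol. Then there is a reaction energy in electronic energy between the separate, relaxed molecules of the two sides at B3LYP-D3(BJ)/6-31G(d)//B3LYP-D3(BJ)/def2-SVP in the gas phase that comes to -37.2 kcal/mol. The series closes with a reaction energy in electronic energy between the separate, relaxed molecules of the two sides at ωB97X-D/def2-TZVP//B3LYP-D3(BJ)/def2-SVP in the gas phase that comes to -35.0 kcal/mol.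

The shifts of the barrier against the level of the geometries come next. As for the dispersion term, at B3LYP-D3(BJ)/def2-SVP, in electronic energy, the D3(BJ) dispersion term lowers the barrier, counted from the separated molecules, by 8.7 kcal/mol. Set against B3LYP-D3(BJ)/def2-SVP, B3LYP-D3(BJ)/6-31G(d)//B3LYP-D3(BJ)/def2-SVP lowers the barrier, counted from the separated molecules, by 1.7 kcal/mol, both in electronic energy in the gas phase. Set against B3LYP-D3(BJ)/def2-SVP, ωB97X-D/def2-TZVP//B3LYP-D3(BJ)/def2-SVP raises the barrier, counted from the separated molecules, by 7.5 kcal/mol, both in electronic energy in the gas phase.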